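Reading `CS(=O)(=O)/[CH:1]=[CH:9]/[CH:5]=[CH2:4].CC(=O)OC[CH:3]=[O:8]>>CC(=O)OC[C@@H:3]1[CH2:4][CH:5]=[CH:9][C@@H:1](S(C)(=O)=O)[O:8]1` as a route to a ring, the two bonds I have to make are C4-C3 and C1-O8. The rest is a reshuffling of double bonds: C3-O8 drops to a single bond, C4-C5 drops to a single bond, C9-C1 drops to a single bond, and C5-C9 rises to a double bond. As drawn, from left to right, this step is a hetero-Diels-Alder reaction of a diene with a heterodienophile. O8 ends up in a new six-membered ring, joined to C1, which keeps the sulfonyl group, and C3 keeps the acetoxymethyl group. The saddle point is exo, with acetoxymethyl as the reference group, and its reacting atoms form a ring of six atoms.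

Before I plan around this step, I want one thing from the calculation: how high is the climb? That sounds like a single number, yet one saddle point can be quoted as several, all of them correct. Which one goes in my notebook? How far does it move when the method is swapped on fixed structures? And how far does it move when a solvent surrounds the molecules?

Unless something else is named, barriers are counted from the separated molecules and given in electronic energy, in the gas phase, at ωB97M-V/def2-TZVP//B3LYP-D3(BJ)/def2-SVP. On that footing the step costs a 23.8 kcal/mol barrier above the separated molecules, in electronic energy at ωB97M-V/def2-TZVP//B3LYP-D3(BJ)/def2-SVP in the gas phase.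

Now for the method question. With the saddle point and the minima on both sides kept as optimised at B3LYP-D3(BJ)/def2-SVP, the barrier in electronic energy above the separated molecules in the gas phase comes to 13.4 kcal/mol at B3LYP-D3(BJ)/def2-SVP, 26.3 kcal/mol at B3LYP/6-31G(d), 19.3 kcal/mol at PBE0-D3(BJ)/def2-TZVP and 23.8 kcal/mol at ωB97M-V/def2-TZVP. When I compare two quoted barriers, the gap is what I want in front of me. With B3LYP-D3(BJ)/def2-SVP as the reference, B3LYP/6-31G(d)//B3LYP-D3(BJ)/def2-SVP gives a barrier, counted from the separated molecules, that is 12.9 kcal/mol higher, in electronic energy in the gas phase. With B3LYP-D3(BJ)/def2-SVP as the reference, PBE0-D3(BJ)/def2-TZVP//B3LYP-D3(BJ)/def2-SVP gives a barrier, counted from the separated molecules, that is 5.9 kcal/mol higher, in electronic energy in the gas phase.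

Two solvents, each with two continuum models, come last. At B3LYP-D3(BJ)/def2-SVP, in electronic energy, a conductor-like polarizable continuum model of toluene in place of the gas phase raises the barrier, counted from the separated molecules, by 2.9 kcal/mol, and at B3LYP-D3(BJ)/def2-SVP, in electronic energy, the SMD (solvation model based on density) continuum model of toluene in place of the gas phase raises the barrier, counted from the separated molecules, by 3.1 kcal/mol. At B3LYP-D3(BJ)/def2-SVP, in electronic energy, a conductor-like polarizable continuum model of acetonitrile in place of the gas phase raises the barrier, counted from the separated molecules, by 5.3 kcal/mol, and at B3LYP-D3(BJ)/def2-SVP, in electronic energy, the SMD (solvation model based on density) continuum model of acetonitrile in place of the gas phase raises the barrier, counted from the separated molecules, by 4.8 kcal/mol.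

Where does the step lead once the ring is closed? The ring closure ends at a reaction energy that comes to -17.0 kcal/mol between the minima at the two ends of the path, in electronic energy at ωB97M-V/def2-TZVP//B3LYP-D3(BJ)/def2-SVP in the gas phase. The geometry's own method gives a reaction energy that comes to -15.2 kcal/mol between the minima at the two ends of the path, in electronic energy at B3LYP-D3(BJ)/def2-SVP in the gas phase.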